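`[CH2:8]1[CH2:7][CH2:2][C@H:6]([C:5](=O)OCc2ccccc2)[C@@H:1]([C:4](N2CCC[C@H]2C=O)=O)[CH2:3]1`

A: Two carbonyl arms sit next to the ring on neighbouring carbons. C4 on C1 is the amide carbonyl, its nitrogen part of a five-membered ring that carries an aldehyde, and C5 on C6 is the carbonyl of a benzyl ester.

`[CH2:8]1[CH2:7][CH2:2][C@H:6]([C:5](=O)OCc2ccccc2)[C@@H:1]([C:4](N2CCC[C@H]2C=O)=O)[CH2:3]1`

B: The moving part is the six-membered carbon ring C1-C3-C8-C7-C2-C6, and both arms hang from the C1-C6 bond. No bond forms or breaks: this is a cyclohexane ring leaving its chair.

A: The forecast comes first, the calculation after it. The neural network potential OrbMol v2 gave both geometries and energies.

B: The forecaster saw both arms equatorial on neighbouring carbons, gauche to each other, and judged that arrangement the comfortable one, with no axial group to relieve. The forecaster therefore started from plain cyclohexane. The crossing needed eclipsing, and the cheapest path was taken to flatten the unsubstituted side around C3, C8, C7 and C2 instead of forcing C4 and C5 towards eclipsing, which the tertiary amide and the ester made costly. The barrier was therefore placed near the parent value, nudged up by crowding and down by the ring torsion that the forecaster mistakenly thought the gauche arms had already widened; repulsion between equatorial arms opens their own dihedral but narrows the ring torsion. In the twist-boat, the forecaster placed both arms pseudo-equatorial, with a dihedral between them not far from the start. The amide and the benzyl ester were allowed to rotate and relax, perhaps keeping dipolar contact between the carbonyls, which trimmed the end form a little without changing the picture. The end form was held to remain a clear minimum, well below the top of the barrier.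

A: Which chair does the calculation start from?

B: The chair is the one in which C4 on C1 is equatorial and C5 on C6 is equatorial.

A: And what does the ring become?

B: The two minima are a chair and a twist-boat. The ring's puckering amplitude is 0.56 Å in the chair, 0.58 Å at the top and 0.79 Å in the twist-boat.

A: What does the step cost?

B: Numbers mean gas-phase electronic energy, measured from the first minimum, where nothing else is named. The ring crosses a 9.9 kcal/mol barrier in electronic energy. The path was followed from one starting conformer. The thermal correction gives a free energy barrier of 10.0 kcal/mol at 298 K (Grimme's treatment of low modes). The table also lists 5.9 kcal/mol in electronic energy for the reverse step. The end lies 4.0 kcal/mol above the start in electronic energy. In free energy at 298 K the end lies at 4.0 kcal/mol against the start.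

A: How did the forecast do on the barrier?

B: On the barrier in electronic energy the forecaster named 10.8 kcal/mol, which is 0.9 kcal/mol too high.

A: And on the end form?

B: On the end minus the start in electronic energy the forecaster gave 5.6 kcal/mol, which is 1.6 kcal/mol too high.

A: What was the model trained on?

B: The potential imitates ωB97M-V with def2-TZVPD.

A: And the far side of the ring flip?

B: The other chair lies beyond this step and was not calculated.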